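On the left of the reaction as drawn, bromine sits on the carbon of the nitrile oxide and a methoxy group sits on one alkene carbon of the cyclohexene: `Br[C:7]#[N+:4][O-:9].CO[C:8]1=[CH:5]CCCC1>>CO[C@:8]12CCCC[C@H:5]1[C:7](Br)=[N:4][O:9]2`. The step drawn here, read from left to right, is a 1,3-dipolar cycloaddition of a nitrile oxide to an alkene. The nitrile oxide is a chain of three atoms, C7, N4 and O9, with a triple bond between C7 and N4, a positive formal charge on N4 and a negative formal charge on O9. The alkene partner is a six-membered carbocycle whose one double bond joins C8 and C5. C8 bears the methoxy group and no hydrogen; C5 bears one hydrogen and a ring methylene. The product is a bicycle with no formal charges: a five-membered ring holding one nitrogen and one oxygen shares an edge with a six-membered carbocycle. Two bonds are new on the product side: C7-C5 forms, and O9-C8 forms. No bond between the labelled atoms is gone. C5-C8 drops to a single bond and is the shared edge of the two rings. C7-N4 stands as a double bond on the product side. In the product, C8 carries two oxygens, that of the methoxy group and O9, and C5 carries its hydrogen and C7. Both C8 and C5 are drawn as stereocentres. Electronic energies in the gas phase are used throughout; each reaction energy is taken between the separate, relaxed molecules of the two sides; the geometries come from B3LYP-D3(BJ)/def2-SVP and stay the same at both levels. From B3LYP-D3(BJ)/def2-SVP to B3LYP-D3(BJ)/def2-TZVP this step's reaction energy goes from -53.4 kcal/mol to -49.9 kcal/mol, a shift of +3.5 kcal/mol. Within the class, over 1,539 counted steps, the shift has a median of +4.4 kcal/mol, eight of ten from +3.3 kcal/mol to +5.6 kcal/mol; among those counted, this step lies inside that span. As to a further step of the class, its reaction energy at B3LYP-D3(BJ)/def2-SVP plus 4.4 kcal/mol stands for the one at B3LYP-D3(BJ)/def2-TZVP, give or take 1.2 kcal/mol (how far that span reaches from its median); it is the shift's spread that the margin measures: how near either level comes to the true value is another matter. Worked on this step, -53.4 kcal/mol plus 4.4 kcal/mol makes -49.0 kcal/mol; the calculation at B3LYP-D3(BJ)/def2-TZVP has -49.9 kcal/mol, 0.9 kcal/mol away, inside the margin. With the geometries unchanged, a better level, ωB97M-V/def2-TZVP, gives this step a reaction energy of -61.9 kcal/mol.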